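Which groups sit on the reacting atoms of `COc1ccc(C[C:4]#[CH:9])cc1.C[S:3][OH:5]>>COc1ccc(C[C:4](=[CH2:9])[S@@:3](C)=[O:5])cc1`? In the alkyne, C4 and C9 are the two carbons of a terminal triple bond. C9 carries one hydrogen. C4 carries a methylene group, which links it to a benzene ring with a methoxy group in the para position. In the sulfenic acid, S3 bears a methyl group and O5, and O5 bears H5.

As drawn, from left to right, this step is a syn addition of a sulfenic acid to an alkyne over five centres, giving the vinyl sulfoxide.

Which bonds change between the named atoms? Two bonds form, C4-S3 and C9-H5, and one breaks, O5-H5. The sulfur of the acid goes to the inner alkyne carbon, and the hydrogen of the acid goes to the terminal carbon.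

What is new in the product? C9-C4 is now drawn as a double bond. C9 is a methylene end that includes H5, and C4 bears S3 beside its benzylic methylene group. The sulfur-oxygen bond is drawn double.

Geometries from B3LYP-D3(BJ)/def2-SVP; on them electronic energies in the gas phase, barriers from the separated molecules. This step's barrier reads 10.5 kcal/mol at M06-2X/def2-TZVP and 9.9 kcal/mol at ωB97M-V/def2-TZVP, a move by -0.6 kcal/mol. The median move among 338 steps of its class computed alike is -0.6 kcal/mol; eight of ten moves range from -1.1 kcal/mol to -0.3 kcal/mol: this step lies inside that span. For a next step computed alike expect the barrier at ωB97M-V/def2-TZVP within 0.5 kcal/mol of its barrier at M06-2X/def2-TZVP plus the class's median: no fewer than eight of ten counted steps lay within the allowance. Before anything is added, this step's two barriers stand 0.6 kcal/mol apart; adding the median gives 9.9 kcal/mol and leaves 0.0 kcal/mol: within the allowance. The 338 steps counted include this step.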